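What does the drawing alone settle? In `CC(C)(C)[C:2]#[N+:3][N-:8]C` a chain of three atoms, C2, N3 and N8, carries a tert-butyl group on C2 and a methyl group on N8. The positive formal charge stands on N3 and the negative one on N8. N3 bears no group at all and stays in the middle of the chain. In `FC(F)(F)[C:4]#[CH:5]` the two carbons of the triple bond differ: C4 bears the trifluoromethyl group and C5 bears a hydrogen. Each end of the chain has to bond to one alkyne carbon, and the two alkyne carbons are unlike, so two pairings exist.

The substituted carbon at carbon path joins C2 to C4 and N8 to C5: `CC(C)(C)[C:2]#[N+:3][N-:8]C.FC(F)(F)[C:4]#[CH:5]>>CC(C)(C)[c:2]1[n:3][n:8](C)[cH:5][c:4]1C(F)(F)F`. Its product has the tert-butyl and trifluoromethyl groups on neighbouring ring carbons. The substituted carbon at nitrogen path joins C2 to C5 and N8 to C4: `CC(C)(C)[C:2]#[N+:3][N-:8]C.FC(F)(F)[C:4]#[CH:5]>>CC(C)(C)[c:2]1[n:3][n:8](C)[c:4](C(F)(F)F)[cH:5]1`. Its product has the trifluoromethyl group on the ring carbon next to the methylated nitrogen. Either way two bonds form, and the product is a five-membered ring holding both nitrogens. The two products are isomers.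

The drawing stops there. It is silent on the heights of the two paths and on how the two new bonds share the work, and a sceptic assumes nothing about either. So three things have to be known. How far apart do the reacting atoms stand at each saddle point? What barrier does each path have? And what, if anything, tells the two transition states apart?

Start with the substituted carbon at carbon path. The optimised structure has 2.50 Å for C2-C4 and 2.30 Å for N8-C5 at the transition state of the substituted carbon at carbon path. A distance leaves open how much bond exists at that point. For that a bond order is needed, and the bond orders are of Wiberg's kind, in the IAO basis, at B3LYP-D3(BJ)/def2-SVP. C2-C4 has covered 13% of the way to its product bond order at the transition state of the substituted carbon at carbon path, and N8-C5 has covered 15% of the way to its product bond order.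

The same two questions go to the substituted carbon at nitrogen path. Its saddle point shows 2.40 Å for C2-C5 and 2.43 Å for N8-C4 at the transition state of the substituted carbon at nitrogen path. At this transition state the reacting atoms form a ring of five atoms. C2-C5 has covered 14% of the way to its product bond order, and N8-C4 has covered 12% of the way to its product bond order.

Now for the height of each path. What follows is electronic energy at ωB97M-V/def2-TZVP on geometries from B3LYP-D3(BJ)/def2-SVP in the gas phase, with each barrier counted from the separated molecules, wherever nothing else is named. Setting the two paths side by side, the barrier in electronic energy above the separated molecules at ωB97M-V/def2-TZVP//B3LYP-D3(BJ)/def2-SVP in the gas phase on the substituted carbon at carbon path, 0.5 kcal/mol, and that on the substituted carbon at nitrogen path, 1.5 kcal/mol, are about the same.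

Can a gap of this size separate them? The barrier in electronic energy above the separated molecules at ωB97M-V/def2-TZVP//B3LYP-D3(BJ)/def2-SVP in the gas phase of the substituted carbon at nitrogen path and that of the substituted carbon at carbon path lie 0.9 kcal/mol apart, which counts as about the same. The substituted carbon at carbon path and the substituted carbon at nitrogen path lie too close to name a winner.

What, then, of the transition states themselves? Is either one lopsided, with one new bond in front of its partner? At the transition state of the substituted carbon at carbon path, N8-C5 and C2-C4 are about equally far along. C2-C5 and N8-C4 are about equally far along at the transition state of the substituted carbon at nitrogen path. And where on the way from the separated molecules to the ring does each saddle point lie? The transition state is early in both paths.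

The two isomeric rings remain to be weighed against each other. For the products, the reaction energy in electronic energy between the separate, relaxed molecules of the two sides at ωB97M-V/def2-TZVP//B3LYP-D3(BJ)/def2-SVP in the gas phase on the substituted carbon at nitrogen path, -119.4 kcal/mol, is higher than that on the substituted carbon at carbon path, -120.7 kcal/mol.

How far do the two barriers hang on the method? For the method that supplied the geometries, the barrier in electronic energy above the separated molecules at B3LYP-D3(BJ)/def2-SVP in the gas phase on the substituted carbon at nitrogen path, -2.3 kcal/mol, is higher than that on the substituted carbon at carbon path, -3.6 kcal/mol.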